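`COC(OC)[C@@H:7]([C:2](C)=[O:1])[SiH:4](C)C`

Look at what sits around C7 in the reaction as drawn: `COC(OC)[C@@H:7]([C:2](C)=[O:1])[SiH:4](C)C>>COC(OC)/[CH:7]=[C:2](\C)[O:1][SiH:4](C)C`. What does C7 carry in the reactant? Four different groups: a hydrogen, a dimethoxymethyl group, a dimethylsilyl group bound through Si4, and the carbonyl carbon C2. C7 is a stereocentre, and the drawing gives its configuration. And C2? It bears a methyl group and a double bond to O1, with C7 as its third neighbour. The reactant is a methyl ketone. Si4 bears one hydrogen and two methyl groups, and its fourth bond goes to C7. You can see that Si4 and O1 stand on neighbouring carbons. As drawn, from left to right, this step is a 1,3-shift of a silyl group from carbon to oxygen. Which bonds have to change? Take the silicon end: Si4-C7 breaks and Si4-O1 forms, with Si4 keeping its hydrogen and both methyl groups. What happens between the carbons and the oxygen? C7-C2 rises to a double bond, and C2-O1 drops to a single bond. The two methoxy groups and the carbon that holds them keep all their bonds, as does the methyl group on C2. What do you have at the end? `COC(/[CH:7]=[C:2](\C)[O:1][SiH:4](C)C)OC`, a silyl enol ether. C7 now bears its hydrogen, the dimethoxymethyl group and a double bond to C2, and C2 bears the methyl group and O1, which carries the dimethylsilyl group. The stereocentre at C7 is gone, and the drawing places the dimethoxymethyl group and the methyl group on the same side of the new double bond. Barriers from the reactant at its lowest located minimum, in electronic energy, in the gas phase, on geometries optimised at B3LYP-D3(BJ)/def2-SVP. This step's barrier reads 33.3 kcal/mol at B3LYP-D3(BJ)/def2-SVP and 30.3 kcal/mol at ωB97M-V/def2-TZVP, a move by -3.0 kcal/mol. In its class, 83 steps computed alike, the same change comes to -3.5 kcal/mol in the median and to between -4.1 kcal/mol and -2.8 kcal/mol in eight of ten: this step lies inside that span. In eight of ten or more of these steps the class's median, added to the barrier at B3LYP-D3(BJ)/def2-SVP, gave the barrier at ωB97M-V/def2-TZVP to within 0.7 kcal/mol: on a next step of the class computed alike allow for that much. This step's own sum, 29.8 kcal/mol, misses its barrier at ωB97M-V/def2-TZVP by 0.5 kcal/mol: within the allowance; with nothing added the two barriers lie 3.0 kcal/mol apart; this step is itself among the 83 steps counted.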